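Start with what sits at the reacting atoms. In the diazo compound `CC[C:6](C)=[N+:9]=[N-:7]`, C6 carries an ethyl group and a methyl group, has no hydrogen, and is drawn with a double bond to N9. N9 has a formal plus charge and a double bond to the terminal N7, which has a formal minus charge. In the alkyne `[CH:2]#[C:5]c1cccs1`, C5 and C2 share the triple bond. C5 sits directly on a thiophene ring, at a ring carbon next to sulfur, and C2 is the terminal carbon with its one hydrogen. With labels on the reacting atoms, the whole step is drawn as `CC[C:6](C)=[N+:9]=[N-:7].c1csc([C:5]#[CH:2])c1>>CC[C@@:6]1(C)[N:9]=[N:7][CH:2]=[C:5]1c1cccs1`. The step drawn here, read from left to right, is a 1,3-dipolar cycloaddition of a diazo compound to an alkyne.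

Two bonds form, each between the two molecules. C6-C5 joins the diazo carbon to the alkyne carbon that bears the thiophene ring. N7-C2 joins the terminal nitrogen to the terminal alkyne carbon. C6-N9 drops to a single bond. C5-C2 is drawn triple on the left and double on the right. N9-N7 is drawn double on both sides, and the formal charges on N9 and N7 are absent on the right. No bond is drawn as broken.

The product `CC[C@@:6]1(C)[N:9]=[N:7][CH:2]=[C:5]1c1cccs1` has a new five-membered ring made of C6, N9, N7, C2 and C5. C6 now bears four single bonds, to the ethyl group, the methyl group, N9 and C5, and it is drawn as a stereocentre with one configuration. C5 bears the thiophene ring, and C2 bears its hydrogen.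

Counted from the separated molecules; in this class two molecules meet at the saddle point; all at B3LYP-D3(BJ)/def2-SVP in the gas phase, the geometries and harmonic frequencies too. The energy that vibrations keep at absolute zero, the zero-point energy, differs between starting point and saddle point: that difference is added. In electronic energy 7.1 kcal/mol, with zero-point energy 8.0 kcal/mol: this reaction's correction comes to +0.9 kcal/mol. In the 227 reactions counted for this class the median correction is +0.8 kcal/mol, four in five from +0.5 kcal/mol to +1.2 kcal/mol. What to try on a further reaction of the class: add 0.8 kcal/mol, allow a margin of 0.4 kcal/mol; at least four cases in five stayed inside that. This reaction's own sum, 7.9 kcal/mol, misses the computed 8.0 kcal/mol by 0.1 kcal/mol: inside the margin.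

How often such an estimate holds was counted on some computed cases of the class; for further cases it may hold less often.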